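Look at the reactant and you find one carbon carrying a methyl group, a hydroxyl group and a hydroperoxy group, with an aldehyde group right next to it: `C[C@:8](O)([O:3]O)[CH:9]=[O:6]>>C[C@@:8]1(O)[O:6][C@H:9]1[O:3]O`. What changes in this step is this: two carbon-oxygen bonds form, a carbon-oxygen bond breaks and a carbon-oxygen double bond becomes a single bond; the class of this step holds steps that start from one molecule, taken from two public data sets and computed anew, that share one pattern of such changes with it. The class takes in which changing bonds share an atom and leaves out all else in a structure; in size the members go up to 10 non-hydrogen atoms.

Which atoms are the reacting ones? The reactant is a three-carbon aldehyde, and C8 is the carbon with those three groups. Its fourth neighbour is C9. O3 is the oxygen of the hydroperoxy group bonded to C8; the other oxygen of that group carries the hydrogen. C9 is the aldehyde carbon, with one hydrogen and a double bond to O6. What has to change to reach the product? The hydroperoxy group moves to the neighbouring carbon: C8-O3 breaks and C9-O3 forms. O6 gains a second carbon: C8-O6 forms, and C9-O6 drops to a single bond. The product is an epoxide, a three-membered ring of C8, O6 and C9, with the hydroperoxy group now on C9. As drawn, C8 alone is a stereocentre in the reactant, and both C8 and C9 are stereocentres in the product. Both sides are neutral, and no atom is gained or lost: reactant and product are isomers.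

The two barriers told here count from the minimum at the reactant end of the path; in this class one molecule passes through the saddle point; all at B3LYP-D3(BJ)/def2-SVP in the gas phase, the geometries and harmonic frequencies too. No vibration is ever at rest; what all of them keep at absolute zero is the zero-point energy, and its change enters the barrier. With zero-point energy the barrier of this step reads 50.1 kcal/mol, in electronic energy 51.4 kcal/mol: they differ by the correction, -1.3 kcal/mol. 65 steps counted for the class: a median correction of -1.8 kcal/mol, four in five between -3.2 kcal/mol and -1.1 kcal/mol; this step's correction lies inside that range. An estimate for a further step of the class: its electronic barrier with 1.8 kcal/mol taken off, give or take 1.4 kcal/mol; at least four counted steps in five bear that out. The rule's answer for this step is 49.6 kcal/mol, the calculated barrier 50.1 kcal/mol; they part by 0.5 kcal/mol: inside the margin.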